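In `C[C:9](=[CH2:8])[C:7](C)=[O:1].C1C[CH:2]=[CH:4]O1>>C[C:9]1=[C:7](C)[O:1][C@H:4]2OCC[C@H:2]2[CH2:8]1` the bonds to be made are C8-C2 and O1-C4, while C8-C9, C7-O1 and C2-C4 each drops to a single bond. As drawn, from left to right, this step is a hetero-Diels-Alder reaction of a heterodiene with an alkene. On the left stands a ketone with O1 as its carbonyl oxygen. Its carbonyl carbon C7 carries a methyl group and the alkene carbon C9, and C9 carries a second methyl group and the methylene end C8. The partner is a five-membered ring with one ring oxygen. Its double bond is C2-C4, where C4 is bonded to the ring oxygen and C2 to a ring methylene, and each of the two carries one hydrogen. The product is a single molecule of two rings that share C2-C4, and the new six-membered ring runs through O1, C7, C9, C8, C2 and C4. C9-C7 rises to a double bond, the one double bond of the product, with a methyl group on each of its carbons. C4 now carries two oxygens, O1 and the ring oxygen. C8 is now a methylene between C9 and C2. C2 and C4 are both drawn as stereocentres.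

The energies are electronic, in the gas phase; the two levels differ in how the energy is computed, not in the structures: the geometries are those of B3LYP-D3(BJ)/def2-SVP; each reaction energy is taken between the separate, relaxed molecules of the two sides. From B3LYP/def2-SVP to B3LYP-D3(BJ)/def2-SVP this step's reaction energy goes from -25.1 kcal/mol to -32.1 kcal/mol: the reaction energy shifts by -7.0 kcal/mol. In this class, with 174 steps counted, shifts run from -8.8 kcal/mol to -5.6 kcal/mol in eight cases of ten, with a median of -6.8 kcal/mol; this step, one of those counted, lies inside that span. On a further step of the class, the class's rule gives that step's reaction energy at B3LYP-D3(BJ)/def2-SVP as the one at B3LYP/def2-SVP less 6.8 kcal/mol; 2.0 kcal/mol is the margin (how far that span reaches from its median); such a margin covers the move from one level to the other and says nothing of the error left at the second. On this step: -25.1 kcal/mol less 6.8 kcal/mol gives -31.9 kcal/mol, where B3LYP-D3(BJ)/def2-SVP gives -32.1 kcal/mol; the two values lie 0.2 kcal/mol apart, inside the margin.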